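For `Oc1cc(/[CH:3]=[CH:4]/C(c2ccc(c(CC=C(C)C)c2O)O)=O)cc2c1OC(C)(C)C=C2.[CH:7]1C[CH:1]=[CH:9][CH:2]=1>>[CH:9]1=[CH:2][C@@H:7]2[C@H:3]([C@H:4](C(=O)c3c(c(c(cc3)O)CC=C(C)C)O)[C@H:1]1C2)c1cc2C=CC(C)(Oc2c(O)c1)C`, the forecaster pictured the ring diene adding across the enone double bond of the substrate. The forecaster was shown the structures, the changing bonds, the method and the questions, and no number. This is a Diels-Alder reaction.

The forecaster reasoned that the cyclopentadiene was locked in the reactive shape and would pay a small organisational cost. The forecaster judged the alkene of the substrate to be only moderately activated. The forecaster expected the aroyl carbonyl on C4 to lower the acceptor orbital. The forecaster also expected the ortho hydroxyl group to act on the carbonyl oxygen as a small built-in acid and to sharpen the polarisation. Against this, the forecaster argued that the hydroxy-substituted aryl ring on C3 would donate into the enone. The forecaster reasoned that the reaction would sacrifice the extended conjugation running through the alkene. The forecaster concluded that this alkene should react more slowly than a simple vinyl ketone. The forecaster judged the height of the barrier from this balance.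

The forecaster expected an asynchronous transition state. The forecaster argued that C3 was the electrophilic beta position of the enone and would carry the largest acceptor coefficient. The forecaster reasoned that C3-C7 should therefore be the shorter of the two forming bonds. The forecaster assumed that the developing charge would then sit on C4 and that the carbonyl could stabilise it as an enolate-like unit. The forecaster judged that the aryl group on C3 would hinder approach and moderate this difference, and that it would not reverse it. The forecaster concluded that C4-C1 should be clearly longer than C3-C7 in the transition structure.

A neural network potential named OrbMol v2 provided the coordinates and energies. The potential was fitted to ωB97M-V with def2-TZVPD. Geometries and energies both include a correction from a small network taught on similar steps at the potential's target DFT level. Energies come first, and gas-phase electronic energy is meant, measured from the complex of the two partners. This step has a barrier of 19.4 kcal/mol. The blind forecast of 20.0 kcal/mol for the barrier proved 0.6 kcal/mol too high. The overall balance of the step is a -17.5 kcal/mol reaction energy between the minima at either end. A single arrangement and conformer of the partners was followed, and a lower one is not ruled out.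

Next come the electrons and the bonds. GFN2-xTB provided charges and Wiberg bond orders. Between the two partners, the substrate has taken up electron density at the saddle point, and the cyclopentadiene has given up electron density at the saddle point. The forming bonds appear with C3-C7 with a bond order of 0.38 in the transition state and C4-C1 with a bond order of 0.27. The alkene unit of the substrate appears as C4-C3 with a bond order of 1.39. Inside the diene ring the saddle point carries C7-C2 with a bond order of 1.42, C2-C9 with a bond order of 1.41 and C9-C1 with a bond order of 1.48.

Distances complete the account. The product has C3-C7 measuring 1.57 Å at the product end and C4-C1 at 1.57 Å at the end of the path. The computed saddle point has C3-C7 of length 2.09 Å. The forecast of 2.10 Å for C3-C7 proved 0.01 Å too long. At the other new bond the calculation finds C4-C1 at 2.30 Å in the transition structure. The forecast of 2.45 Å for C4-C1 ended up 0.15 Å too long. The carbonyl group on the alkene lies under the diene (endo), and the other approach is not told here.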